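A: Start with the drawn structures: `c1coc(-c2cn[c:3]([N:5]=[N+:9]=[N-:2])[n:8]c2)n1>>c1coc(-c2cn[c:3]3[n:5][n:9][n:2][n:8]3c2)n1`. C3 is a ring carbon of a pyrimidine and carries the azide chain of N5, N9 and N2. N8 is the ring nitrogen bonded to C3, and an oxazole ring sits on the ring carbon opposite C3.

B: Which bond has to form?

A: N8-N2 forms. The product as drawn holds a five-membered ring fused to the pyrimidine. The step drawn here, read from left to right, is an azide-tetrazole ring closure.

B: What would one expect from the structures alone?

A: The forecaster reasoned that the azide chain must bend toward N8 and that this bending costs energy. The forecaster argued that N8 should be a poor nucleophile, because the two ring nitrogens and the oxazolyl group should deplete its electron density. The forecaster assumed that the lowest minimum would have the azide turned away from N8 and that a small rotational cost would fold into the barrier. The forecaster expected the forming bond to be long at the saddle point.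

B: So what does the saddle point look like?

A: It has a single imaginary frequency of 307i cm-1, and the path has a single stage. The optimised structure has an N8-N2 distance of 1.93 Å at the transition state, against an N8-N2 distance of 1.35 Å at the product end of the path. The blind forecast of 1.97 Å for N8-N2 at the transition state is 0.04 Å longer than the calculated value and counts as a hit.

B: How far have the bonds changed there?

A: The bond orders are of Wiberg's kind, in the IAO basis and the charges are IAO charges, at B3LYP-D3(BJ)/def2-SVP. The saddle point carries an N8-N2 bond order of 0.48 at the transition state, along with a C3-N5 bond order of 1.23 and an N9-N2 bond order of 2.08. N8-N2 stands at 39% of its change in bond order, and the transition state is early.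

B: How high is the climb?

A: The level is M06-2X/def2-TZVP//B3LYP-D3(BJ)/def2-SVP in the gas phase and the energies are given in electronic energy, unless something else is named; a barrier is counted from the reactant at its lowest located minimum. The calculation gives a barrier of 27.8 kcal/mol in electronic energy above the reactant at its lowest located minimum at M06-2X/def2-TZVP//B3LYP-D3(BJ)/def2-SVP in the gas phase. The blind forecast of 22.0 kcal/mol for the barrier in electronic energy above the reactant at its lowest located minimum at M06-2X/def2-TZVP//B3LYP-D3(BJ)/def2-SVP in the gas phase lies 5.8 kcal/mol under the calculated value.

B: And with a continuum of acetonitrile around the molecule?

A: Going from the gas phase to the SMD (solvation model based on density) continuum model of acetonitrile at B3LYP-D3(BJ)/def2-SVP, in electronic energy, lowers the barrier, counted from the reactant at its lowest located minimum, by 2.5 kcal/mol.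

B: Where does the step end?

A: The closure comes to a reaction energy of 3.7 kcal/mol in electronic energy between the separate, relaxed molecules of the two sides at M06-2X/def2-TZVP//B3LYP-D3(BJ)/def2-SVP in the gas phase.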